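Begin at the reactant end of the path, before any bond has started to change. On the board you have the whole step, `C[O:7][C:8][CH2:4]c1ncco1>>C[O:7]/[CH:8]=[CH:4]\c1ncco1`. As drawn, from left to right, this step is a 1,2-shift of hydrogen in a singlet carbene.

Now read the left-hand side with me. What is C8? It is the carbene carbon: as drawn it has two neighbours, O7 and C4, and it carries no hydrogen at all. O7 belongs to a methoxy group, with the methyl group on its other side, so the carbene carbon bears that group directly through oxygen. And what sits next door? C4 is a methylene carbon with two hydrogens, of which H4 is the one that moves. Its other two bonds go to C8 and to a carbon of an oxazole ring. Count that ring as drawn and you find five atoms: three carbons, one nitrogen and one oxygen. The ring carbon attached to C4 lies between the ring nitrogen and the ring oxygen.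

Now the right-hand side. What has the molecule become? An alkene, with no carbene centre left. C8 carries O7, the former H4 and a double bond to C4. C4 carries the oxazole ring, its remaining hydrogen and that same double bond. Reactant and product are isomers: the atoms are the same, and only their connections differ.

Which bonds change, then? Take them one at a time. H4-C8 forms. H4-C4 breaks. C4-C8, drawn as a single bond on the left, rises to a double bond. Where does that leave H4? It starts on C4 and ends on C8, the neighbouring atom. And what stays put? The methyl group stays on O7, the second hydrogen stays on C4, and the oxazole ring stays on C4, with every ring bond drawn the same at both ends of the step. The groups at the reacting atoms are the methoxy group on C8 and the oxazole ring on C4.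

How far a bond has come means the share that it has made of its change in Wiberg bond order between the path's two ends; energies are electronic, at B3LYP-D3(BJ)/def2-SVP, in the gas phase, counted from the minimum at the reactant end of the path. 21.8 kcal/mol is the barrier, -54.7 kcal/mol the reaction energy. At the saddle point H4-C8 measures 1.35 Å (bond order 0.41) and H4-C4 measures 1.30 Å (bond order 0.47). On the mean the two forming and breaking bonds have come 45% of their way at the saddle point; the 74 steps of its class computed alike show a median of 48%, eight of ten between 38% and 52%: this step lies inside that span. Cut in two at their median reaction energy, -53.6 kcal/mol, these steps part so: the more downhill half has its saddle points at a median of 44%, the other half at 51%: in this class the bonds have come less far at the saddle points of the more downhill steps; this step is of the more downhill half. Three classes computed alike, in the order of their median reaction energies, each with that median and with the median of how far the bonds have come at its saddle points: this step's own class, 74 steps: -53.6 kcal/mol, 48%; 167 steps of the kind a loss of carbon dioxide from a beta-lactone ([2+2] cycloreversion to an alkene): -14.9 kcal/mol, 59%; 485 steps of the kind a cheletropic loss of sulfur dioxide from a 3-sulfolene to a diene: +1.0 kcal/mol, 54%. A next step of this step's class has 10 points to allow for around the class's median: eight of ten or more of its steps keep within that; less far the more downhill that next step is. At the more reliable ωB97M-V/def2-TZVP the median reaction energy for the cheletropic loss of sulfur dioxide from a 3-sulfolene to a diene would be about +14 kcal/mol in place of +1.0 kcal/mol.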